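`CC(=O)[CH:5]=[N+:1]=[N-:8].C[C:9](C1CC1)=[S:4]`

Notes for later. The ring to watch holds five atoms, C5, N1, N8, C9 and S4, and the step as drawn is `CC(=O)[CH:5]=[N+:1]=[N-:8].C[C:9](C1CC1)=[S:4]>>CC(=O)[C@H:5]1[N:1]=[N:8][C@:9](C)(C2CC2)[S:4]1`.

The step drawn here, read from left to right, is a 1,3-dipolar cycloaddition of a diazo compound to a thiocarbonyl group.

On the left stand two molecules. The diazo compound is `CC(=O)[CH:5]=[N+:1]=[N-:8]`: C5 carries one hydrogen and a carbonyl group with a methyl group on it, and it is double-bonded to N1, the middle nitrogen, which has the formal plus charge; N8, at the end of the chain, has the formal minus charge. The thiocarbonyl compound is `C[C:9](C1CC1)=[S:4]`: C9 carries a methyl group and a cyclopropyl group and is double-bonded to S4.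

On the right stands `CC(=O)[C@H:5]1[N:1]=[N:8][C@:9](C)(C2CC2)[S:4]1`. Reading its ring round from C5: C5 is bonded to N1, N1 to N8, N8 to C9, C9 to S4, and S4 back to C5. Two bonds form: C5-S4 and N8-C9. C5-N1 drops to a single bond, and S4-C9 drops to a single bond. The transition state is s-cis: the carbonyl group on C5 has its oxygen on the same side of its bond to C5 as the double bond C5-N1. What stays open is how the two new bonds grow and where on the path the transition state lies.

For the bonds, charges are IAO charges and bond orders are Wiberg bond orders in the IAO basis. For the energies, unless something else is named, an energy here is an electronic energy at B3LYP-D3(BJ)/def2-SVP in the gas phase, and a barrier is counted from the complex of the two partners.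

Look at C5-S4 and N8-C9 on the path. 27% into the stretch of the path in which the bonds change, the electronic energy at B3LYP-D3(BJ)/def2-SVP in the gas phase stands at 14.0 kcal/mol above the complex of the two partners; C5-S4 is 2.63 Å long (bond order 0.13), N8-C9 is 2.35 Å long (0.16).

Do C5-S4 and N8-C9 change together or one after the other? Along the path N8-C9 and C5-S4 change together. The path has a single stage.

Where does the transition state lie? The transition state lies at 49% of the stretch of the path in which the bonds change.

Which of the two new bonds has come further there? N8-C9 and C5-S4 are about equally far along at the transition state.

And how far have they come in bond order? The two forming bonds have made 39% of their change in bond order at the transition state, on average: by that measure (under 40% early, over 60% late) it is early; where it lies on the way, in per cent of the stretch, is another measure.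

Back to the atoms C5, S4, N8 and C9 on the path. 50% into the stretch of the path in which the bonds change, the electronic energy at B3LYP-D3(BJ)/def2-SVP in the gas phase stands at 18.0 kcal/mol above the complex of the two partners; C5-S4 is 2.40 Å long (bond order 0.38), N8-C9 is 2.08 Å long (0.40).

Then, at 50% of that stretch the path is not yet at its end: the energy there lies 25.4 kcal/mol above the minimum at the product end of the path. The step has a reaction energy in electronic energy between the minima at the two ends of the path at B3LYP-D3(BJ)/def2-SVP in the gas phase that comes to -7.4 kcal/mol.

How high is the barrier? The calculation gives a barrier of 18.0 kcal/mol in electronic energy above the complex of the two partners at B3LYP-D3(BJ)/def2-SVP in the gas phase. Beside it stands a barrier of 19.4 kcal/mol in electronic energy above the complex of the two partners at ωB97M-V/def2-TZVP//B3LYP-D3(BJ)/def2-SVP in the gas phase. B3LYP-D3(BJ)/def2-SVP puts this step's reaction energy too high: on the same geometries ωB97M-V/def2-TZVP gives -15.4 kcal/mol.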